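Which way round does the sulfur end of `N#CCC#[N+][S-]` add across the ring double bond of `CC1=CCCC1=O`?

Start with the two molecules. The sulfur compound is a nitrile sulfide, `N#CC[C:8]#[N+:1][S-:7]`: C8 carries the cyanomethyl arm, N1 in the middle has a formal positive charge, and S7 at the end has a formal negative charge. The ketone is a cyclopentenone, `C[C:9]1=[CH:5]CCC1=O`. Its double bond joins C5, which carries one hydrogen, to C9, which carries the methyl group and is attached to the ketone carbon.

Each partner has two ends, and that gives two ways of pairing them. Path 1 joins carbon to the methyl-bearing carbon: C8-C9 and S7-C5 form, as in `N#CC[C:8]#[N+:1][S-:7].C[C:9]1=[CH:5]CCC1=O>>C[C@:9]12C(=O)CC[C@H:5]1[S:7][N:1]=[C:8]2CC#N`. Path 2 swaps the ends: C8-C5 and S7-C9 form, as in `N#CC[C:8]#[N+:1][S-:7].C[C:9]1=[CH:5]CCC1=O>>C[C@:9]12C(=O)CC[C@H:5]1[C:8](CC#N)=[N:1][S:7]2`. On either path C5-C9 drops to a single bond and C8-N1 drops to a double bond. Both products carry a new five-membered ring with sulfur and nitrogen side by side, fused to the cyclopentanone. For anyone making this bicycle they are two different compounds: on path 1, C9 ends up with a carbon neighbour from the nitrile sulfide, and on path 2 it ends up with sulfur.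

To follow the new bonds, a word on the yardstick: bond orders are Wiberg bond orders in the IAO basis, at B3LYP-D3(BJ)/def2-SVP. At each transition state, how long are the two new bonds, and how far have they come? How high is each barrier? Do the two products differ in energy?

Take path 1. Its optimised saddle point has lengths of 2.28 Å for C8-C9 and 2.58 Å for S7-C5 at the transition state of path 1. C8-C9 has covered 26% of the way to its product bond order; S7-C5 has covered 35% of the way to its product bond order.

Now path 2. Here the saddle point has lengths of 2.21 Å for C8-C5 and 2.91 Å for S7-C9 at the transition state of path 2. C8-C5 has covered 29% of the way to its product bond order; S7-C9 has covered 18% of the way to its product bond order. As for position along the way, the transition state is early in both paths.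

Next comes the height of each barrier. What follows is electronic energy at ωB97M-V/def2-TZVP on geometries from B3LYP-D3(BJ)/def2-SVP in the gas phase wherever nothing else is named, with each barrier counted from the separated molecules. Setting the two paths side by side, from path 2 to path 1 the barrier in electronic energy above the separated molecules at ωB97M-V/def2-TZVP//B3LYP-D3(BJ)/def2-SVP in the gas phase goes down by 4.2 kcal/mol, from 7.4 kcal/mol to 3.2 kcal/mol. For the fork we began with, path 1 is favoured over path 2, of the paths computed.

What about the two products themselves? The reaction energy in electronic energy between the separate, relaxed molecules of the two sides at ωB97M-V/def2-TZVP//B3LYP-D3(BJ)/def2-SVP in the gas phase on path 2, -53.6 kcal/mol, and that on path 1, -53.6 kcal/mol, are about the same.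

A last check sits with the method that produced the structures: the barrier in electronic energy above the separated molecules at B3LYP-D3(BJ)/def2-SVP in the gas phase on path 1, -1.5 kcal/mol, is lower than that on path 2, 1.6 kcal/mol.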